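Look at what sits on and next to the reacting atoms in the reaction as drawn: `O=C(C(F)(F)F)[C:4]1=[CH:8][CH2:11][CH2:6][CH:12]=[CH:3]1.N#C/[CH:5]=[CH:9]/C#N>>O=C(C(F)(F)F)[c:4]1[cH:8][cH:11][cH:6][cH:12][cH:3]1.N#C[CH2:5][CH2:9]C#N`. As drawn, from left to right, this step is a transfer of two hydrogens from a dihydroarene to an alkene, drawn as one step.

Take the molecule that gives up the hydrogens. It is a six-membered carbon ring, a cyclohexadiene with a trifluoroacetyl group on C4. What sits at the two carbons that lose hydrogen? C11 and C6 are neighbouring methylene groups, joined by the single bond C11-C6. C11 carries H11 and C6 carries H6, and each also keeps a second hydrogen. Next to them stand C8 and C12, each bearing one hydrogen. C8 is double-bonded to C4, the ring carbon with the trifluoroacetyl group and no hydrogen. C12 is double-bonded to C3, which bears one hydrogen and is bonded to C4.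

Now the molecule that takes up the hydrogens. It is a two-carbon alkene with C5 double-bonded to C9. Each of these carbons bears one hydrogen and one cyano group, and the two cyano groups stand trans across the double bond.

Which bonds change? Two bonds break, C11-H11 and C6-H6, and two form, H11-C5 and H6-C9. H11 passes from C11 to C5, and H6 passes from C6 to C9. C5-C9 drops to a single bond.

What comes out? The ring is now a benzene ring, with the trifluoroacetyl group still on C4 and one hydrogen on each of the other five ring carbons. Beside it stands a saturated chain in which C5 and C9 are methylene groups, each bearing its cyano group.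

Geometries from B3LYP-D3(BJ)/def2-SVP; on them electronic energies in the gas phase, barriers from the separated molecules. Between B3LYP/def2-SVP and B3LYP-D3(BJ)/def2-SVP this step's barrier moves by -7.9 kcal/mol: from 28.8 kcal/mol to 20.9 kcal/mol. Eight of ten of the 33 steps of its class computed alike show a move between -10.6 kcal/mol and -5.1 kcal/mol, with a median of -8.2 kcal/mol: this step lies inside that span. In eight of ten or more of these steps the class's median, added to the barrier at B3LYP/def2-SVP, gave the barrier at B3LYP-D3(BJ)/def2-SVP to within 3.1 kcal/mol: on a next step of the class computed alike allow for that much. This step's own sum, 20.6 kcal/mol, misses its barrier at B3LYP-D3(BJ)/def2-SVP by 0.3 kcal/mol: within the allowance; taken as it is, the barrier at B3LYP/def2-SVP misses that at B3LYP-D3(BJ)/def2-SVP by 7.9 kcal/mol; this step is itself among the 33 steps counted. B3LYP-D3(BJ)/def2-SVP puts this step's barrier too low: on the same geometries ωB97M-V/def2-TZVP gives 31.9 kcal/mol.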